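Which bonds have to be made and broken in `FC(F)(F)[C:9]([CH:3]=[CH2:4])=[N+:8]=[N-:2]>>FC(F)(F)[C:9]1=[CH:3][CH2:4][N:2]=[N:8]1`?

As drawn, from left to right, this step is a 1,5-electrocyclisation of a vinyldiazo compound to a 3H-pyrazole.

One bond has to be made: C4-N2, between the methylene end of the vinyl group and the terminal nitrogen of the diazo group. The drawing shows no bond broken.

What becomes of the vinyl group? C4-C3 drops to a single bond, and C3-C9 rises to a double bond.

What becomes of the diazo group? On the reactant side N8 carries a positive formal charge and N2 a negative one, and the carbon-nitrogen bond at C9 is drawn double. On the product side both formal charges are gone, and that bond is drawn single.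

What does each molecule look like as a whole? The reactant is an open chain. The product is a five-membered ring of three carbons and two adjacent nitrogens.

What sits at the reacting atoms? The trifluoromethyl group stands on C9, C3 bears one hydrogen, and C4 bears two.

Throughout this class one molecule becomes another; each reaction energy is the difference between the reactant and the product, each at its lowest located minimum: what the product side has, less what the reactant side has; the geometries, the harmonic frequencies and the energies all come from one level, B3LYP-D3(BJ)/def2-SVP in the gas phase; free energies are for ideal gases at 298.15 K, each species at 1 atm.

This step's reaction energy: -5.9 kcal/mol in electronic energy, -3.8 kcal/mol in free energy; the correction is +2.1 kcal/mol.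

The number of molecules stays the same, so translation and nearly all rotation carry over: the entropy term alone comes to +1.7 kcal/mol; the remaining +0.4 kcal/mol of the correction comes from zero-point energy and thermal enthalpy.

For the 14,077 computed steps of whatever class in which one molecule becomes another, the largest with 26 non-hydrogen atoms, around a median of 0.0 kcal/mol, four in five of the corrections lie from -1.7 kcal/mol to +2.8 kcal/mol; so a step of no known class is estimated by its electronic reaction energy unchanged, with 2.8 kcal/mol as the margin.

Within the class, over 97 counted steps, the correction has its median at +1.8 kcal/mol; +1.0 kcal/mol to +2.4 kcal/mol holds four of five; this step lies inside that range.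

To estimate the reaction energy in free energy of a further step of this class, add 1.8 kcal/mol to its electronic reaction energy and allow 0.8 kcal/mol, that range's farthest reach from its median; the margins told here describe the correction's spread, not the reaction energy's accuracy.

On this step the coarser rule adds nothing: -5.9 kcal/mol against -3.8 kcal/mol computed, 2.1 kcal/mol apart, inside the coarser rule's margin of 2.8 kcal/mol.

With the class's median instead, -5.9 kcal/mol plus 1.8 kcal/mol makes -4.1 kcal/mol, 0.3 kcal/mol away from the computed -3.8 kcal/mol, inside the class's margin of 0.8 kcal/mol; on this step the class's rule is the closer of the two. B3LYP-D3(BJ)/def2-SVP puts this step's electronic reaction energy too high: on the same geometries ωB97M-V/def2-TZVP gives -13.5 kcal/mol.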